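`CC[CH:4]=[N+:3]=[N-:5].CN(C)[CH:1]=[CH2:8]`

The ring of atoms in which the bonds change has five members at the saddle point, namely C4, N3, N5, C1 and C8 of this reaction: `CC[CH:4]=[N+:3]=[N-:5].CN(C)[CH:1]=[CH2:8]>>CC[C@H:4]1[N:3]=[N:5][C@H:1](N(C)C)[CH2:8]1`. As drawn, from left to right, this step is a 1,3-dipolar cycloaddition of a diazo compound to an alkene.

The diazo compound has three reacting atoms in a chain: C4, N3 and N5. C4 carries an ethyl group and one hydrogen and is drawn with a double bond to N3. N3 bears the formal positive charge and has a second double bond, to N5. N5, the end of the chain, bears the formal negative charge, and the molecule is neutral overall. The alkene has two carbons of different kinds. C1 carries a dimethylamino group, joined through its nitrogen, and one hydrogen. C8 is a methylene end with two hydrogens and no other substituent. Neither the ethyl group nor the dimethylamino group has a bond on the list of those that change.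

Two bonds form in the same step, and each joins an end of the diazo chain to a carbon of the alkene. The new bond C4-C8 links the carbon with the ethyl group to the methylene end. The new bond N5-C1 links the end nitrogen to the carbon with the dimethylamino group. C4-N3 drops to a single bond, and C8-C1 drops to a single bond. The product has a new ring of five atoms with a double bond between N3 and N5 and no formal charges. In that ring C4 bears the ethyl group and one hydrogen, C1 bears the dimethylamino group and one hydrogen, and both are drawn as stereocentres.

In this class two molecules meet at the saddle point; level, geometries and harmonic frequencies: B3LYP-D3(BJ)/def2-SVP, gas phase; both barriers count from the separated molecules. Zero-point energy is what a molecule's vibrations keep at absolute zero; a barrier takes in its change from starting point to saddle point. This reaction's barrier: 13.1 kcal/mol in electronic energy, 14.4 kcal/mol with zero-point energy; the correction is +1.3 kcal/mol. 641 reactions of the class are counted: their median correction is +1.6 kcal/mol, and four of five run from +1.2 kcal/mol to +2.0 kcal/mol. What to try on a further reaction of the class: add 1.6 kcal/mol, allow a margin of 0.4 kcal/mol; at least four cases in five stayed inside that. For this reaction the sum is 14.7 kcal/mol, the computed barrier 14.4 kcal/mol: a gap of 0.3 kcal/mol, inside the margin.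

How often such an estimate holds was counted on some computed cases of the class; for further cases it may hold less often.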